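In `CC[C:10]1=[C:11](C(=O)OC)[C@:8]2(C)[N:6]=[N:2][C@H:3]1[N:7]=[N:1]2>>CC[c:10]1[cH:3][n:2][n:6][c:8](C)[c:11]1C(=O)OC.[N:7]#[N:1]`, the left side shows a methyl group on C8 and a hydrogen on C3, the two carbons that hold the bonds to N1 and N7. C8 carries no hydrogen. Beside them stand C11, which bears the methyl ester group, and C10, which bears the ethyl group.

The step drawn here, read from left to right, is a retro-Diels-Alder loss of dinitrogen from the bicyclic adduct of an azine and an alkyne.

What is the molecule on the left? In `CC[C:10]1=[C:11](C(=O)OC)[C@:8]2(C)[N:6]=[N:2][C@H:3]1[N:7]=[N:1]2`, C8 and C3 are the bridgeheads of a bicycle, and three bridges of two atoms join them: N6 and N2, N7 and N1, C11 and C10. Each bridge is drawn with a double bond.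

What stands on the right? There are two molecules. The first, `CC[c:10]1[cH:3][n:2][n:6][c:8](C)[c:11]1C(=O)OC`, has a six-membered ring with two adjacent nitrogens. That ring runs through C3, C10, C11, C8, N6 and N2. The second, `[N:7]#[N:1]`, is dinitrogen, made of N1 and N7.

Which bonds are gone, and which are new? C8-N1 breaks and N7-C3 breaks, and no two atoms apart on the left are joined on the right. Each of C8 and C3 has two nitrogen neighbours on the left and one on the right. N1-N7, double on the left, is triple on the right.

What becomes of the bonds around the ring? C3-N2, C3-C10, C8-N6 and C8-C11, each single as drawn on the left, gain double-bond character. N2-N6 and C10-C11, each a double bond on the left, are drawn on the right as bonds of the aromatic ring.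

A reaction energy is the difference between the separate, relaxed molecules of the two sides; the comparison is of electronic energies in the gas phase; the geometries come from B3LYP-D3(BJ)/def2-SVP and stay the same at both levels. This step's reaction energy is -61.1 kcal/mol at B3LYP/def2-SVP and -55.9 kcal/mol at B3LYP-D3(BJ)/def2-SVP; that is a shift of +5.2 kcal/mol. For this class (44 counted steps), shifts run from +5.0 kcal/mol to +5.3 kcal/mol in eight cases of ten, with a median of +5.1 kcal/mol; this step, one of those counted, lies inside that span. Given a further step of the class, the reaction energy at B3LYP-D3(BJ)/def2-SVP is estimated as the one at B3LYP/def2-SVP plus 5.1 kcal/mol, give or take 0.2 kcal/mol, that span's farthest reach from its median; it is the shift's spread that the margin measures: how near either level comes to the true value is another matter. Applied to this step, the rule turns -61.1 kcal/mol into -56.0 kcal/mol (plus 5.1 kcal/mol), where B3LYP-D3(BJ)/def2-SVP gives -55.9 kcal/mol, a gap of 0.1 kcal/mol, inside the margin.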